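The labelled reaction, `C/[N:3]=[CH:4]/[O:5][C:8](=O)c1cccc(Cl)c1>>C[N:3]([CH:4]=[O:5])[C:8](=O)c1cccc(Cl)c1`, carries a methyl group on N3 and a hydrogen on C4 on both of its sides. As drawn, from left to right, this step is a Mumm rearrangement.

In the reactant `C/[N:3]=[CH:4]/[O:5][C:8](=O)c1cccc(Cl)c1`, N3 has a double bond to C4, and C4 has three neighbours: N3, its hydrogen and O5. O5 is a bridging oxygen, singly bonded to both C4 and C8. C8 is a carbonyl carbon. Beside O5 it bears its own doubly bonded oxygen, which carries no label, and a meta-chlorophenyl group, whose ring is attached directly to C8. N3, C4 and O5 make up a chain of three atoms, with the methyl group on its nitrogen end and the acyl unit on its oxygen end.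

Set against each other, the two sides show the acyl unit moving its point of attachment from O5 to N3, the other end of that chain. O5-C8 breaks and N3-C8 forms, so two bonds are exchanged at C8, while its carbonyl oxygen and its aryl ring stay in place. The other two changes lie inside the chain: C4-O5 rises to a double bond, and C4-N3 drops to a single bond. The benzene ring is the one ring on either side, and it takes no part in these changes.

In the product `C[N:3]([CH:4]=[O:5])[C:8](=O)c1cccc(Cl)c1`, N3 bears three carbon substituents: the methyl group, a formyl group built from C4 and O5, and the meta-chlorobenzoyl group through C8.

The geometries come from B3LYP-D3(BJ)/def2-SVP; the barriers, electronic energies in the gas phase, count from the reactant at its lowest located minimum. The barrier of this step: 24.5 kcal/mol at B3LYP/def2-SVP; 22.7 kcal/mol at B3LYP-D3(BJ)/def2-SVP; the move, -1.8 kcal/mol. That move has a median of -0.9 kcal/mol in its class (96 steps computed alike) and runs from -1.9 kcal/mol to +0.3 kcal/mol in eight of ten: this step lies inside that span. Add the class's median to a barrier at B3LYP/def2-SVP: in eight of ten or more of these steps the sum lay within 1.2 kcal/mol of the barrier at B3LYP-D3(BJ)/def2-SVP; on a next step of the class allow for as much. This step's own sum, 23.6 kcal/mol, misses its barrier at B3LYP-D3(BJ)/def2-SVP by 0.9 kcal/mol: within the allowance; with nothing added the two barriers lie 1.8 kcal/mol apart; this step is one of the 96 steps counted.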